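We begin with the bonds on the board: `[Rh+2:5]<-1<-2<-3<-4(<-[n:4]5c(cc(OC)c(c5/C=N\O)SC)-c5cccc[cH:1]5)(<-[cH]5[cH-]4[cH]3[cH]2[cH]15)[O:3]C(=[O:6])C>>[Rh+2:5]<-1<-2<-3<-4<-5(<-[cH]6[cH-]5[cH]2[cH]4[cH]63)([c:1]2c(cccc2)-c2[n:4]1c(c(SC)c(c2)OC)/C=N\O)<-[O:3]=C([OH:6])C`. In the drawing Rh5-C1 and H1-O6 form while C1-H1 breaks. What happens here is a carbon-hydrogen cleavage at rhodium in which a bound carboxylate takes the hydrogen. At the start Rh5 carries cyclopentadienyl and acetate. Rh5 also holds N4 of the pyridine, the aryl ring on the carbon beside N4 carries C1 with H1, and the acetate reaches Rh5 through O3, with O6 as its carbonyl oxygen. A neural network potential named OrbMol v2 provided both geometries and energies. At the start C1 touches Rh5, a contact that is not drawn. The system holds one positive charge overall, and no counterion was included. The start is the form with one arm of the carboxylate free, and the cost of reaching it from the chelate is not counted.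

The forecaster saw a note on the starting form, the drawing and the kind of step, and no number. It read a cationic half-sandwich rhodium with a bare ring, fairly electrophilic, with N4 anchoring the pendant aryl ring and holding C1 against Rh5, and with O6 left free as an internal base. Much of the usual cost of a metalation seemed already paid to it, for the acetate had opened and the arene had made contact, and what remained was twisting the aryl ring towards the pyridine plane against the crowded pyridine while H1 crossed a six-membered arrangement to O6. The positive charge, it reasoned, acidified the hydrogen on C1, and it settled on a low barrier. It pictured the saddle point as a fairly central proton transfer, with the bond from Rh5 to C1 almost formed and C1-H1 well stretched. The final form gained a strong rhodium-aryl bond and a planar five-membered chelate, but neutral acetic acid on O3 was a poorer donor than anionic acetate, and that offset much of the gain. It therefore looked for a mildly exothermic step.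

OrbMol v2 was fitted to ωB97M-V/def2-TZVPD; a small network taught at this level on like steps corrected its electronic energies. Zero-point energy is not part of the electronic energies, and a hydrogen moves in this step. Counting starts at the starting form, in gas-phase electronic energy. We find a saddle point 4.8 kcal/mol above the start. The path started from a single initial conformer. The guess for the barrier, 9.0 kcal/mol, turned out 4.2 kcal/mol too high. The step ends 16.1 kcal/mol below its start, and we read a barrier that comes to 20.9 kcal/mol for the way back. For the end minus the start the guess stood at -4.0 kcal/mol, 12.1 kcal/mol too high.

Now we follow the atoms that move. At the top of the barrier Rh5-C1 stands at 2.21 Å; it is 2.53 Å in the starting form and 2.02 Å in the final form. On Rh5-C1 in the transition structure the forecaster named 2.18 Å, which is 0.03 Å too short. C1-H1 runs from 1.08 Å in the starting form to 1.26 Å at the top of the barrier. The forecast of 1.35 Å for C1-H1 at the saddle turned out 0.09 Å too long. At the top of the barrier H1-O6 is 1.41 Å, in the final form 0.98 Å. At the top of the barrier the angle C1-H1-O6 comes to 165°. Around Rh5 we read the other contacts. Rh5-O3 passes from 2.02 Å through 2.06 Å at the top of the barrier to 2.13 Å. Rh5-N4 is 2.10 Å at the top of the barrier, against 2.09 Å in the starting form and 2.09 Å in the final form. At the top of the barrier the angle N4-Rh5-C1 is 78°, in the final form 79°. At the top of the barrier the angle O3-Rh5-C1 comes to 101°.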